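Notes to self on the sulfoxide elimination `C=C[CH2:2][CH2:7][S@:8](C)=[O:3]>>C=C[CH:2]=[CH2:7].C[S:8][OH:3]`.

Start with what is drawn. The reactant `C=C[CH2:2][CH2:7][S@:8](C)=[O:3]` has a vinyl group on C2, so C2 is an allylic carbon carrying H2. C2 is bonded to the methylene carbon C7, and C7 is bonded to S8. S8 is a stereocentre; it carries a methyl group and the oxygen O3. The products are the diene `C=C[CH:2]=[CH2:7]` and the small sulfur fragment `C[S:8][OH:3]`, in which O3 now carries the former H2.

The bookkeeping: H2-O3 forms, H2-C2 breaks, C7-S8 breaks, S8-O3 drops to a single bond, and C2-C7 rises to a double bond. The hydrogen ends up on the oxygen of the same sulfur group that leaves, so everything happens inside one molecule, and the atoms involved are C2, H2, O3, S8 and C7.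

Questions to carry along the path. Is there one stage or are there several? Where does the transition state lie? How far along are the two bonds to H2 at that place? How high is the barrier?

Conventions, so I do not mix things up later: bond orders are Wiberg bond orders in the IAO basis, and energies are given in electronic energy at B3LYP-D3(BJ)/def2-SVP in the gas phase, unless something else is named, and a barrier is counted from the minimum at the reactant end of the path.

Shape of the path: in the calculation the path has a single stage.

Now walk along it. At the reactant end the things to look at are the distance between H2 and O3, and whether the two bonds that are to break still look like ordinary single bonds. 1% into the stretch of the path in which the bonds change, the electronic energy at B3LYP-D3(BJ)/def2-SVP in the gas phase stands at 5.0 kcal/mol above the minimum at the reactant end of the path; H2-O3 is 2.04 Å long (bond order 0.05), H2-C2 is 1.11 Å long (0.88), C7-S8 is 1.91 Å long (0.82).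

Next, the location of the saddle point. According to the calculation, the transition state lies at 47% of the stretch of the path in which the bonds change, and judged by how far the bond changes have come, the transition state is central.

At the top, look at H2 sitting between its two partner atoms, and at the distance from sulfur to the methylene carbon. 47% into the stretch of the path in which the bonds change, the electronic energy at B3LYP-D3(BJ)/def2-SVP in the gas phase stands at 20.7 kcal/mol above the minimum at the reactant end of the path; H2-O3 is 1.28 Å long (bond order 0.42), H2-C2 is 1.34 Å long (0.45), C7-S8 is 2.32 Å long (0.48). For the hydrogen transfer itself, H2-C2 and H2-O3 are about equally far along at the transition state.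

A second way to locate each bond change is by its midpoint. H2-C2 reaches half of its change at 46% of the stretch of the path in which the bonds change, and H2-O3 reaches half of its change at 47% of that stretch. For the bond to sulfur, C7-S8 reaches half of its change at 49% of that stretch.

Then the product side. What to check here is whether H2 has settled on O3 and what remains between C7 and S8. 76% into the stretch of the path in which the bonds change, the electronic energy at B3LYP-D3(BJ)/def2-SVP in the gas phase stands at 7.6 kcal/mol above the minimum at the reactant end of the path; H2-O3 is 0.99 Å long (bond order 0.77), H2-C2 is 1.85 Å long (0.08), C7-S8 is 2.57 Å long (0.16).

Finally the height. The path's own top corresponds to a barrier in electronic energy above the minimum at the reactant end of the path at B3LYP-D3(BJ)/def2-SVP in the gas phase that comes to 20.7 kcal/mol. The single-point energies on the same geometries yield a barrier in electronic energy above the minimum at the reactant end of the path at ωB97M-V/def2-TZVP//B3LYP-D3(BJ)/def2-SVP in the gas phase that comes to 32.3 kcal/mol.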